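Shown `C[N-:2][N+:1]#[C:5]c1ccc(F)cc1.C[C:7]#[C:3]C=O>>C[n:2]1[n:1][c:5](-c2ccc(F)cc2)[c:3](C=O)[c:7]1C`, the forecaster pictured the two ends of the first molecule adding across the triple bond of the second in a single transition state. The step drawn here, read from left to right, is a 1,3-dipolar cycloaddition of a nitrile imine to an alkyne. Partner A is `C[N-:2][N+:1]#[C:5]c1ccc(F)cc1`, which bears N1, N2 and C5, and partner B is `C[C:7]#[C:3]C=O`, which bears C3 and C7. N2 carries a methyl group, C5 the fluorophenyl ring, C7 a methyl group and C3 the aldehyde group. Two bonds must form, C5-C3 and N2-C7, and these close a ring of five atoms.

What must be known first? How high the climb is. The forecaster thought C7 the more electrophilic alkyne carbon. The forecaster reasoned that the largest frontier coefficient would sit on the carbon end of the dipole. The forecaster concluded that this pairing of ends would be the less favoured of the two alternatives. It expected a barrier above that of the better pairing, with the cost of bringing two molecules together counted in.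

The second unknown is the length of each forming bond. The forecaster reasoned that polarity should draw N2 toward C7. It thought C5 the more reactive end by nature. It expected the two lengths to end up close to one another.

The third unknown is where the transition state stands along the path. The forecaster reasoned that bond formation would be only partly advanced. It expected the new ring to be far from built. The forecaster concluded that the transition state would be central.

Each of these questions needs a number from the calculation, and each number needs its setting. The setting, unless another is named: free energy (low modes after Grimme, 1 atm), ωB97M-V/def2-TZVP//B3LYP-D3(BJ)/def2-SVP, the gas phase, with a barrier measured from the separated molecules.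

How many stages must be reckoned with? In the calculation, the path has a single stage, and the transition state carries a single imaginary frequency of 310i cm-1. How high is the climb? The calculation gives a barrier that comes to 18.6 kcal/mol above the separated molecules, in free energy (low modes after Grimme, 1 atm) at ωB97M-V/def2-TZVP//B3LYP-D3(BJ)/def2-SVP in the gas phase. The blind forecast of 21.0 kcal/mol for the barrier in free energy (low modes after Grimme, 1 atm) above the separated molecules at ωB97M-V/def2-TZVP//B3LYP-D3(BJ)/def2-SVP in the gas phase was 2.4 kcal/mol too high. The other end of the path comes next, with a reaction energy of -97.8 kcal/mol between the separate, relaxed molecules of the two sides, in free energy (low modes after Grimme, 1 atm) at ωB97M-V/def2-TZVP//B3LYP-D3(BJ)/def2-SVP in the gas phase. Which frontier pairing lies closer in energy? The gap from the HOMO of partner A to the LUMO of partner B at B3LYP-D3(BJ)/def2-SVP, 4.1 eV, is smaller than the gap from the HOMO of partner B to the LUMO of partner A at B3LYP-D3(BJ)/def2-SVP, 5.9 eV.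

What do the forming bonds measure at the saddle point? The optimised structure has C5-C3 measuring 2.50 Å at the transition state. The forecast of 2.32 Å for C5-C3 was 0.18 Å too short. The second new bond appears as N2-C7 measuring 2.20 Å. The forecast of 2.28 Å for N2-C7 was 0.08 Å too long, which counts as a hit. For scale, the path closes with C5-C3 measuring 1.45 Å at the product end of the path and N2-C7 measuring 1.35 Å.

A distance alone leaves a sceptic asking how much bonding is present, so a second measure has to be defined. By bond order is meant the Wiberg bond order in the IAO basis, by charge the IAO charge, at B3LYP-D3(BJ)/def2-SVP. What does the saddle point hold on that measure? The calculation finds C5-C3 with a bond order of 0.16 at the transition state and N2-C7 with a bond order of 0.27. The bonds already present in the partners stand beside them, with N1-N2 with a bond order of 1.41, C5-N1 with a bond order of 2.12 and C3-C7 with a bond order of 2.45.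

What about charge at the two ends of the dipole? One comparison sets -0.28 e on N2 at the reactant end of the path beside -0.20 e on N2 at the transition state. The other sets -0.05 e on C5 at the reactant end of the path beside 0.07 e on C5 at the transition state.

How far have the new bonds come? C5-C3 has covered 13% of the way to its product bond order. N2-C7 has covered 20% of the way to its product bond order. On average the two forming bonds stand at 16% of their change in bond order. The structure also carries a synchronicity of 0.78 at the transition state. Where, then, does the transition state stand? The blind forecast that the transition state would be central does not hold: this is an early transition state.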